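The bonds to make in `O=C1CC[N+:8](=[CH2:9])[N-:7]1.C/[N:4]=[CH:2]/CC(F)F>>C[N:4]1[CH2:9][N:8]2CCC(=O)[N:7]2[C@H:2]1CC(F)F` are C9-N4 and N7-C2. No bond is drawn as breaking outright. C9-N8 drops to a single bond and N4-C2 drops to a single bond. The step drawn here, read from left to right, is a 1,3-dipolar cycloaddition of an azomethine imine to an imine.

Worth writing out the atoms. The left partner is a five-membered ring holding a carbonyl group, two methylene groups and a pair of bonded nitrogens. N8 carries the formal positive charge and the double bond to the methylene carbon C9, which stands outside the ring. N7, its neighbour in the ring, carries the formal negative charge and is joined to the carbonyl carbon. So the chain C9, N8, N7 has N8 in the middle, and C9 and N7 are its two ends. The other partner is an open chain: N4 bears a methyl group, C2 bears a hydrogen and a difluoroethyl group, and the double bond joins N4 to C2.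

Joining C9 to N4 and N7 to C2 closes a new ring through C9, N4, C2, N7 and N8. The product `C[N:4]1[CH2:9][N:8]2CCC(=O)[N:7]2[C@H:2]1CC(F)F` is drawn as two five-membered rings sharing one bond. C2 is drawn there as a stereocentre, with the difluoroethyl group still on it. The formal charges on N8 and N7 are gone in the drawn product, and the carbonyl group stays next to N7. The calculation follows the exo transition state, with the methyl group on N4 pointing away from N8.

Two conventions go down here for later. Unless something else is named, an energy here is an electronic energy at B3LYP-D3(BJ)/def2-SVP in the gas phase and a barrier is counted from the complex of the two partners. The bond orders are of Wiberg's kind, in the IAO basis and the charges are IAO charges.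

Now along the path. The atoms to watch are C9 and N4, and N7 and C2. 24% into the stretch of the path in which the bonds change, the electronic energy at B3LYP-D3(BJ)/def2-SVP in the gas phase stands at 10.5 kcal/mol above the complex of the two partners; C9-N4 is 2.48 Å long (bond order 0.10), N7-C2 is 2.41 Å long (0.12).

Where does the transition state lie? The transition state is reached at 56% of the stretch of the path in which the bonds change. How high is the barrier? The calculation gives a barrier of 18.4 kcal/mol in electronic energy above the complex of the two partners at B3LYP-D3(BJ)/def2-SVP in the gas phase. Beside it goes a barrier of 19.4 kcal/mol in electronic energy above the complex of the two partners at ωB97M-V/def2-TZVP//B3LYP-D3(BJ)/def2-SVP in the gas phase. How far have the two forming bonds come there? At the transition state the two forming bonds stand, on average, at 42% of their change in bond order; under 40% counts as early and over 60% as late, so it is central; the per cent of the stretch measures something else, the place on the way. Along the path the bonds change in one stage.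

Back to C9-N4 and N7-C2, at the saddle point itself. 56% into the stretch of the path in which the bonds change, the electronic energy at B3LYP-D3(BJ)/def2-SVP in the gas phase stands at 18.4 kcal/mol above the complex of the two partners; C9-N4 is 1.98 Å long (bond order 0.46), N7-C2 is 2.11 Å long (0.38). The path goes on beyond the point at 56% of that stretch: the energy there is still 41.1 kcal/mol above the minimum at the product end of the path. For the whole step the calculation has a reaction energy that comes to -22.7 kcal/mol in electronic energy between the minima at the two ends of the path at B3LYP-D3(BJ)/def2-SVP in the gas phase.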